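`C/[CH:5]=[CH:3]/[CH:9]=[CH2:6].CC1(C)CC(C)(C)[C:7]1=[S:4]`

Notes to self. Two bonds to make, C6-C7 and C5-S4, and none to break outright, in this step: `C/[CH:5]=[CH:3]/[CH:9]=[CH2:6].CC1(C)CC(C)(C)[C:7]1=[S:4]>>CC1(C)CC(C)(C)[C:7]12[CH2:6][CH:9]=[CH:3][C@@H:5](C)[S:4]2`. The step drawn here, read from left to right, is a hetero-Diels-Alder reaction of a diene with a thiocarbonyl compound. Partner A is `[CH2:6]=[CH:9]/[CH:3]=[CH:5]/C`, which bears C3, C5, C6 and C9, and partner B is `CC1(C)CC(C)(C)[C:7]1=[S:4]`, which bears S4 and C7. Around the new bonds the drawn pattern shifts as well: C6-C9 and C3-C5 each drop to a single bond, C9-C3 rises to a double bond, and C7-S4 drops to a single bond. C6 is a bare methylene end, while C5 bears a methyl group. C7 stands in the four-membered ring between two ring carbons, each bearing two methyl groups. The product keeps the four-membered ring and adds a six-membered ring holding one sulfur atom, and the two rings share one carbon.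

Open questions. How far has each new bond come at the transition state, and where does that place it between reactant and product? Does charge pass between the partners, and in which direction? What does it cost to bend each partner into shape? How high is the barrier, and where does the step end?

Start with the geometry: the optimised structure has 2.27 Å for C6-C7 and 2.54 Å for C5-S4 at the transition state. Set beside that the product, with C6-C7 measuring 1.53 Å at the product end of the path and C5-S4 measuring 1.85 Å. The saddle point carries a single imaginary frequency of 337i cm-1, and of the stretching of the two forming bonds in the imaginary mode, C6-C7 makes up 82%. On to progress along the path: the bond orders are of Wiberg's kind, in the IAO basis and the charges are IAO charges, at B3LYP-D3(BJ)/def2-SVP. C6-C7 has covered 36% of the way to its product bond order at the transition state, and C5-S4 has covered 32% of the way to its product bond order. On average the two forming bonds stand at 34% of their change in bond order, and the transition state is early. Along the path the bonds change in one stage. Charge next: partner A has given up 0.14 e of charge at the transition state, and partner B has taken up 0.14 e of charge at the transition state.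

Now the cost of reaching that shape. The level is ωB97M-V/def2-TZVP//B3LYP-D3(BJ)/def2-SVP in the gas phase, the energies are given in electronic energy and a barrier is counted from the separated molecules, unless something else is named. For the bending, the electronic distortion energy of partner A at B3LYP-D3(BJ)/def2-SVP in the gas phase, 14.8 kcal/mol, and that of partner B, 15.2 kcal/mol, are about the same. Once bent, the two partners meet with an electronic interaction energy of -17.2 kcal/mol between the two distorted partners at the transition state at B3LYP-D3(BJ)/def2-SVP in the gas phase. The climb itself comes out as a barrier of 18.9 kcal/mol at ωB97M-V/def2-TZVP//B3LYP-D3(BJ)/def2-SVP in the gas phase, in electronic energy, above the separated molecules. The step ends at a reaction energy of -31.8 kcal/mol at ωB97M-V/def2-TZVP//B3LYP-D3(BJ)/def2-SVP in the gas phase, in electronic energy, between the separate, relaxed molecules of the two sides.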